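Student: Which bonds move when this alcohol meets this imine, and how high is the climb?

Tutor: Good question, so let us take it slowly and begin with the groups as drawn in `[CH3:3][OH:6].C[C:7](C)=[N:8]c1cccnc1>>[CH2:3]=[O:6].C[CH:7](C)[NH:8]c1cccnc1`. In the alcohol, C3 bears H3 and O6, and O6 bears H6. In the imine, C7 bears two methyl groups and a double bond to N8, and N8 bears a pyridine ring. Reading from left to right, two bonds form, H3-C7 and H6-N8, and two break, H3-C3 and O6-H6. C3-O6 rises to a double bond, and C7-N8 drops to a single bond.

The step drawn here, read from left to right, is an uncatalysed transfer of two hydrogens from an alcohol to an imine.

As for measuring the bonds, by bond order is meant the Wiberg bond order in the IAO basis.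

From these structures the forecaster reasoned that N8 should be basic and H6 should be polar. It expected H6 to move easily to N8 as a proton and H6-N8 to change before H3-C3. The forecaster judged the hydride move of H3 from C3 to C7 to be the demanding part. It reasoned that H3-C3 should be strong and unpolarized and that the two methyl groups on C7 should hinder the incoming hydride. The forecaster expected a hard climb without a catalyst. It concluded that the hydride motion should govern the saddle and make the transition state late. The forecaster concluded that the path would run in two stages, proton first and hydride second.

Now for the path itself. Energies are given in electronic energy at B3LYP-D3(BJ)/def2-SVP in the gas phase, unless something else is named, and a barrier is counted from the complex of the two partners.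

Watch H6 and N8 as the climb opens. In the calculation, at 5% of the stretch of the path in which the bonds change the electronic energy at B3LYP-D3(BJ)/def2-SVP in the gas phase is 11.8 kcal/mol above the complex of the two partners, with H3-C7 at 1.94 Å (bond order 0.04), H6-N8 at 1.59 Å (0.17), H3-C3 at 1.10 Å (0.91), O6-H6 at 0.99 Å (0.71).

Where does the transition state lie? The transition state comes at 39% of the stretch of the path in which the bonds change. The blind forecast that the transition state would be late does not hold: the four forming and breaking bonds have made 54% of their change in bond order at the transition state, on average: by that measure (under 40% early, over 60% late) it is central; where it lies on the way, in per cent of the stretch, is another measure.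

How high is the saddle? The calculation gives a barrier in electronic energy above the complex of the two partners at ωB97M-V/def2-TZVP//B3LYP-D3(BJ)/def2-SVP in the gas phase that comes to 38.5 kcal/mol. Beside it stands a barrier in electronic energy above the complex of the two partners at B3LYP-D3(BJ)/def2-SVP in the gas phase that comes to 31.8 kcal/mol. The blind forecast of 40.0 kcal/mol for the barrier in electronic energy above the complex of the two partners at B3LYP-D3(BJ)/def2-SVP in the gas phase lies 8.2 kcal/mol over the calculated value.

Do the bonds change together or one after the other? The blind forecast that H6-N8 would change before H3-C3 along the path has the numbers leaning in its favour: they put H6-N8 ahead, though not by enough on every measure for a firm call. Along the computed path, H6-N8 reaches half of its change at 31% of the stretch of the path in which the bonds change, and H3-C3 reaches half of its change at 45% of that stretch. For the profile as a whole, the blind forecast that the path would run in two stages does not hold: the path has a single stage.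

Now follow the path on to H3 and C7, and keep an eye on H3-C3 as well. The optimised path has this: at 98% of the stretch of the path in which the bonds change the electronic energy at B3LYP-D3(BJ)/def2-SVP in the gas phase is 13.9 kcal/mol above the complex of the two partners, with H3-C7 at 1.12 Å (bond order 0.85), H6-N8 at 1.02 Å (0.87), H3-C3 at 1.87 Å (0.07), O6-H6 at 1.96 Å (0.04).

At 98% of that stretch the path is not yet at its end: the energy there lies 5.8 kcal/mol above the minimum at the product end of the path.

For the whole step the calculation finds an 8.1 kcal/mol reaction energy in electronic energy between the minima at the two ends of the path at B3LYP-D3(BJ)/def2-SVP in the gas phase.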